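`Fc1c[n:5][c:3]([N:1]=[N+:2]=[N-:7])s1>>Fc1c[n:5]2[n:7][n:2][n:1][c:3]2s1`

`CC(=O)c1c[n:5][c:3]([N:1]=[N+:2]=[N-:7])s1>>CC(=O)c1c[n:5]2[c:3](s1)[n:1][n:2][n:7]2`

Each of the two reactions drawn here, read from left to right, is an azide-tetrazole ring closure.

The single change between the two structures sits at one ring carbon: the fluoro member carries a fluorine atom there, and the acetyl member carries an acetyl group. The rest of the two starting molecules is identical. Each is a thiazole ring with an azide group on C3, the carbon that stands between the ring nitrogen N5 and the ring sulfur. The azide is a chain of three nitrogens, N1, N2 and N7, tied to the ring through N1, with N7 as its free end. In both members, N7 bonds to N5, and N5-N7 is the one new bond. No bond breaks as drawn. C3-N5 and N1-N2 drop to single bonds, and C3-N1 rises to a double bond. The changed group stands on neither reacting ring atom and next to neither: its carbon is bonded to the ring sulfur, which links it to C3, and to a ring carbon bearing hydrogen, which links it to N5. Each product is a fused pair of rings: a new five-membered ring of N5, N7, N2, N1 and C3 shares the C3-N5 bond with the thiazole ring, and the fluorine atom or acetyl group stays on its carbon.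

All barriers here are electronic energies in the gas phase; the geometries come from B3LYP-D3(BJ)/def2-SVP for both levels; a gap is called only where it is larger than 1.0 kcal/mol; the zero of both barriers is the reactant at its lowest located minimum.

At M06-2X/def2-TZVP, the fluoro member has a barrier of 25.6 kcal/mol and the acetyl member one of 28.0 kcal/mol; between the two lies a gap of 2.4 kcal/mol, the fluoro member being the lower.

At ωB97M-V/def2-TZVP the barrier is 21.6 kcal/mol for the fluoro member and 24.0 kcal/mol for the acetyl member; the fluoro member's is the lower by 2.4 kcal/mol.

With the change of level the fluoro member's barrier moves by -4.0 kcal/mol and the acetyl member's by -4.0 kcal/mol; the gap, the acetyl member's barrier less the fluoro member's, stays at +2.4 kcal/mol: unchanged to the tenth.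

For the 442 pairs counted in this class, which 386 reactions make up, the median size of a barrier's move is 3.5 kcal/mol, that of a gap's move 0.1 kcal/mol; 0.1 kcal/mol or less is the move of eight gaps in ten; the order that is called at M06-2X/def2-TZVP, in 61 pairs, stands at ωB97M-V/def2-TZVP in 54, is turned round in none and is too close to call in 7; this pair is one of those counted.

As for a further pair of this class, what the gap is at M06-2X/def2-TZVP serves as the estimate at ωB97M-V/def2-TZVP, and eight of ten stay within 0.1 kcal/mol of that; against a gap's 0.1 kcal/mol, a barrier's own median move is 3.5 kcal/mol: twice as much or more; these numbers leave aside how near either level comes to the truth.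

The gap of this pair moves by 0.0 kcal/mol, which lies within the 0.1 kcal/mol that covers eight cases of ten; the fluoro member has the lower barrier at M06-2X/def2-TZVP and at ωB97M-V/def2-TZVP alike: the order holds.

How often such an estimate holds was counted on some computed cases of the class; for further cases it may hold less often.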